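`CC(=O)[C:7](C)=[N+:4]=[N-:8].[CH2:2]=[CH2:6]`

Both diazo compounds carry a methyl group on C7, the carbon bonded to N4, which in turn is bonded to the end nitrogen, N8. The acetyl member is `CC(=O)[C:7](C)=[N+:4]=[N-:8]` and the phenyl member is `C[C:7](=[N+:4]=[N-:8])c1ccccc1`; each meets ethylene, `C=C`. The one change is the second group on C7: an acetyl group in one member, a phenyl ring in the other. That group sits directly on a reacting atom, and C7 gains a bond in the reaction. For the acetyl member the labelled reaction is `CC(=O)[C:7](C)=[N+:4]=[N-:8].[CH2:2]=[CH2:6]>>CC(=O)[C@@:7]1(C)[N:4]=[N:8][CH2:6][CH2:2]1`. C7-C2 forms at one end of ethylene and N8-C6 forms at the other, closing a ring of five atoms: C7, N4, N8, C6 and C2. The C2-C6 double bond drops to a single bond, and so does the C7-N4 double bond.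

The forecaster assumed that the filled orbital of the diazo compound meeting the empty orbital of ethylene would matter most. It reasoned that the barrier would depend on how easily C7 and N8 would give up electron density. It thought the acetyl group would draw density out of the diazo unit. That should make a poorer donor toward ethylene and should raise the cost of twisting C7 out of the plane. The forecaster judged phenyl to be a far weaker acceptor than acetyl, and it expected C7 and N8 to keep more of their donor character. The forecaster concluded that the phenyl member would have the lower barrier, and it guessed a definite size for the gap.

What follows is electronic energy at ωB97M-V/def2-TZVP on geometries from B3LYP-D3(BJ)/def2-SVP in the gas phase wherever nothing else is named, with each barrier counted from the separated molecules. The blind forecast that the phenyl member would have the lower barrier holds: the barrier in electronic energy above the separated molecules at ωB97M-V/def2-TZVP//B3LYP-D3(BJ)/def2-SVP in the gas phase for the phenyl member, 14.1 kcal/mol, is lower than that for the acetyl member, 16.3 kcal/mol. The barrier in electronic energy above the separated molecules at ωB97M-V/def2-TZVP//B3LYP-D3(BJ)/def2-SVP in the gas phase of the acetyl member lies 2.2 kcal/mol above that of the phenyl member. As for the size of the gap, the blind forecast of 4.0 kcal/mol for the gap by which the phenyl member would lie below the other, both barriers taken in electronic energy above the separated molecules at ωB97M-V/def2-TZVP//B3LYP-D3(BJ)/def2-SVP in the gas phase, came out 1.8 kcal/mol too large, which counts as a hit.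

Now the transition states, beginning with the new bond at C7, the atom that carries the changed group. The bond orders are of Wiberg's kind, in the IAO basis, at B3LYP-D3(BJ)/def2-SVP. The two members are about the same in the C7-C2 distance, the share of its change in bond order that C7-C2 has made and the share of its change in bond order that N8-C6 has made, all at the transition state. The optimised structures carry lengths of 2.22 Å for C7-C2 and 2.18 Å for N8-C6 at the transition state of the acetyl member, beside lengths of 2.23 Å for C7-C2 and 2.22 Å for N8-C6 at the transition state of the phenyl member. Turning to the other new bond, N8-C6 at the transition state of the acetyl member, 2.18 Å, is shorter than that bond at the transition state of the phenyl member, 2.22 Å.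

How evenly do the two new bonds come along in each member? At the transition state of the acetyl member, C7-C2 and N8-C6 are about equally far along, and at the transition state of the phenyl member, C7-C2 and N8-C6 are about equally far along. The transition state is early in both members.

Where does the step end? The reaction energy in electronic energy between the separate, relaxed molecules of the two sides at ωB97M-V/def2-TZVP//B3LYP-D3(BJ)/def2-SVP in the gas phase for the acetyl member, -34.0 kcal/mol, is higher than that for the phenyl member, -38.3 kcal/mol.

A further pair of barriers comes from the method used for the geometries. The barrier in electronic energy above the separated molecules at B3LYP-D3(BJ)/def2-SVP in the gas phase for the phenyl member, 11.3 kcal/mol, is lower than that for the acetyl member, 13.2 kcal/mol.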